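`C[C:4](F)=[CH2:10].Clc1ccc([C:9](=[O:8])[O:2][OH:6])cc1`

Notes to self on one saddle point at several levels.

One reactant is a small alkene. C4 carries a fluorine and a methyl group, and C10 is a plain methylene end, so the two ends of the double bond look very different. The other reactant is a peracid: O6 carries H6 and is bonded to O2, O2 sits on the carbonyl carbon C9, C9 also holds the carbonyl oxygen O8, and the aryl ring on C9 has a chlorine para to it. As drawn:

`C[C:4](F)=[CH2:10].Clc1ccc([C:9](=[O:8])[O:2][OH:6])cc1>>C[C@:4]1(F)[CH2:10][O:6]1.Clc1ccc([C:9]([OH:8])=[O:2])cc1`

The step drawn here, read from left to right, is an epoxidation of an alkene by a peracid (the Prilezhaev reaction).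

Reading the two sides against each other, O6 ends up on both alkene carbons. C10-O6 forms and C4-O6 forms, giving a three-membered ring of C4, C10 and O6. O6-O2 breaks and O6-H6 breaks, while H6-O8 forms. Three bonds form and two break. C10-C4 drops to a single bond. On the acid side, O2-C9 rises to a double bond and C9-O8 drops to a single bond, so the two oxygens on C9 swap roles.

The saddle point and the minima on both sides were optimised at B3LYP-D3(BJ)/def2-SVP. Every other level in these notes is a single point on those geometries. Open questions: how high is the saddle point at the geometry's own level? What do the other levels give on the very same structures? How large is the shift for each one?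

For the energies, here the level is B3LYP-D3(BJ)/def2-SVP in the gas phase, energies are told in electronic energy and a barrier is measured from the separated molecules, save where something else is named. The calculation finds a 12.0 kcal/mol barrier at B3LYP-D3(BJ)/def2-SVP in the gas phase, in electronic energy, above the separated molecules. Keeping the basis set and changing the level, the same structures carry a 15.4 kcal/mol barrier at B3LYP/def2-SVP//B3LYP-D3(BJ)/def2-SVP in the gas phase, in electronic energy, above the separated molecules. Changing the basis set brings a 10.1 kcal/mol barrier at B3LYP-D3(BJ)/6-31G(d)//B3LYP-D3(BJ)/def2-SVP in the gas phase, in electronic energy, above the separated molecules. Last comes another functional with another basis set, and that single point gives a 25.3 kcal/mol barrier at M06-2X/6-311+G(d,p)//B3LYP-D3(BJ)/def2-SVP in the gas phase, in electronic energy, above the separated molecules.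

Now the two ends of the step, taken over the same sequence of levels. The geometry's own level has a -52.4 kcal/mol reaction energy at B3LYP-D3(BJ)/def2-SVP in the gas phase, in electronic energy, between the separate, relaxed molecules of the two sides. The first single point comes to a -52.7 kcal/mol reaction energy at B3LYP/def2-SVP//B3LYP-D3(BJ)/def2-SVP in the gas phase, in electronic energy, between the separate, relaxed molecules of the two sides. The second comes to a -50.6 kcal/mol reaction energy at B3LYP-D3(BJ)/6-31G(d)//B3LYP-D3(BJ)/def2-SVP in the gas phase, in electronic energy, between the separate, relaxed molecules of the two sides. The third comes to a -58.6 kcal/mol reaction energy at M06-2X/6-311+G(d,p)//B3LYP-D3(BJ)/def2-SVP in the gas phase, in electronic energy, between the separate, relaxed molecules of the two sides.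

Now the shifts of the barrier against the geometry's own level, in the same sequence. Start with the level on the same basis set: in electronic energy in the gas phase, the change from B3LYP-D3(BJ)/def2-SVP to B3LYP/def2-SVP//B3LYP-D3(BJ)/def2-SVP raises the barrier, counted from the separated molecules, by 3.4 kcal/mol. On to the other basis set: in electronic energy in the gas phase, the change from B3LYP-D3(BJ)/def2-SVP to B3LYP-D3(BJ)/6-31G(d)//B3LYP-D3(BJ)/def2-SVP lowers the barrier, counted from the separated molecules, by 1.9 kcal/mol. And for the remaining single point, in electronic energy in the gas phase, the change from B3LYP-D3(BJ)/def2-SVP to M06-2X/6-311+G(d,p)//B3LYP-D3(BJ)/def2-SVP raises the barrier, counted from the separated molecules, by 13.3 kcal/mol. Outside that comparison, ωB97M-V/def2-TZVP, which benchmarks usually find more accurate, gives this step a barrier of 23.2 kcal/mol on the same geometries. ωB97M-V/def2-TZVP also gives this step a reaction energy of -54.1 kcal/mol, though there it is not clearly the better level.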